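How far along its path does the saddle point of this step lie, and does the step go with others of its kind?

Let us look for the bonds that have to be made and broken, and for those we need the step as drawn: `C[BH-:7](C)[O+:8]=[CH:2]CC1OCCO1>>C[B:7](C)[O:8][CH2:2]CC1OCCO1`. The step drawn here, read from left to right, is a hydride shift from boron to carbon in the Lewis adduct of a borane and a carbonyl compound.

The bond to be made is H7-C2, and the bond to be broken is B7-H7: the hydrogen named H7 leaves boron and ends up on carbon. These are the two bonds that appear or vanish in the drawings. Beside them, C2-O8 drops to a single bond: it is drawn double on the left and single on the right. B7-O8 is drawn single on both sides, so the drawings alone tell us of no change there.

Now take the reactant atom by atom. B7 carries two methyl groups and H7, and its fourth bond goes to O8, which gives boron its formal negative charge. O8 carries the formal positive charge, with a single bond to B7 and a double bond to C2. C2 is the carbonyl carbon of an aldehyde: it bears one hydrogen of its own and a methylene group. That methylene group leads on to a dioxolane ring. The ring has five atoms, three carbons and two oxygens, and the carbon attached to the methylene group is the one bonded to both ring oxygens. None of the ring's atoms is labelled, and none of its bonds changes.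

So the groups at the reacting atoms are two methyl groups on boron, and a hydrogen and a methylene group on carbon, while the oxygen bears only boron and carbon.

Then the product. The formal charges are gone. B7 has three bonds, to its two methyl groups and to O8. O8 joins B7 to C2 through single bonds. C2 now carries the former H7 beside its own hydrogen, which makes it a second methylene carbon in the chain, bonded to O8 and to the original methylene group. The dioxolane ring is drawn the same on both sides.

At B3LYP-D3(BJ)/def2-SVP in the gas phase: electronic energies, counted from the minimum at the reactant end of the path; a bond's progress is the share made of its change in Wiberg bond order between the path's two ends. The step has a barrier of 11.5 kcal/mol and a reaction energy of -46.7 kcal/mol. The saddle point in numbers: H7-C2 1.94 Å (bond order 0.09) and B7-H7 1.26 Å (bond order 0.80). On the mean the two forming and breaking bonds have come 13% of their way at the saddle point; the 180 steps of its class computed alike show a median of 11%, eight of ten between 4% and 14%: this step lies at the upper edge of that span, within a point of its end. These steps split at their median reaction energy, -37.6 kcal/mol: the more downhill half has its saddle points at a median of 12%, the other half at 9%: 3 points apart, the more downhill half the further along, but step by step the tie is weak (a correlation of -0.23 between reaction energy and progress; short of -0.50): in this class the two halves do not part clearly; this step is of the more downhill half. Three classes computed alike, in the order of their median reaction energies, each with that median and with the median of how far the bonds have come at its saddle points: this step's class, 180 steps: -37.6 kcal/mol, 11%; a 6 pi electrocyclic ring closure, 176 steps: -22.7 kcal/mol, 40%; a retro-Diels-Alder loss of an alkene from a bicyclooctadiene to an arene, 114 steps: -5.2 kcal/mol, 51%. Eight of ten or more of the steps of this step's class keep within 7 points of its median; allow for as much on a next step of the class.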